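Student: Which bonds have to be made and broken in this reaction, `O=[c:5]1[o:7][c:9](-c2ccccc2)[n:2][n:8]1-c1ccc(F)cc1>>O=[C:5]=[O:7].Fc1ccc([N-:8][N+:2]#[C:9]c2ccccc2)cc1`?

Tutor: Two bonds have to break, C9-O7 and N8-C5, and no bond forms between atoms that start apart. The step drawn here, read from left to right, is a loss of carbon dioxide from a 1,3,4-oxadiazol-2(3H)-one to a nitrile imine. The reactant is built on one five-membered ring of the atoms C5, O7, C9, N2 and N8. C5 is the carbonyl carbon of that ring: it carries an oxygen outside the ring and is bonded to O7 and N8. C9 lies between O7 and N2 and carries an unsubstituted phenyl group. N8 lies between N2 and C5 and carries a phenyl ring with a fluorine para to N8. The reactant as drawn has no formal charges.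

Breaking C9-O7 and N8-C5 cuts the ring in two places and leaves two fragments. One fragment holds C5, O7 and the carbonyl oxygen. It is carbon dioxide, with C5 doubly bonded to each oxygen, and C5-O7 rises to a double bond. The other fragment is a chain of three atoms, N8, N2 and C9, with the fluorinated ring at the N8 end and the phenyl group at the C9 end. C9-N2, drawn as a double bond in the ring, is a triple bond in this product. N2 carries a formal positive charge and N8 a formal negative charge.

Barriers are told in electronic energy, at B3LYP-D3(BJ)/def2-SVP; a barrier is counted from the reactant at its lowest located minimum; every structure stays as optimised in the gas phase; a solvent model changes the energy alone. For this step a barrier of 53.6 kcal/mol in the gas phase stands beside one of 50.9 kcal/mol in a conductor-like polarizable continuum model of acetonitrile: a change of -2.7 kcal/mol. Across the 111 steps counted in this class, the shift of the barrier has -4.0 kcal/mol as its median and -5.4 kcal/mol to -2.7 kcal/mol as the span of eight in ten; this step belongs to those counted and lies at the upper edge of that span. With a further step of the class in view, the estimate of the barrier in the conductor-like model of acetonitrile is the value in the gas phase less 4.0 kcal/mol; the margin on that is 1.4 kcal/mol, the span's greatest distance from the median; the margin is as wide as the shift scatters in the class and says nothing of a model's accuracy. Carried out on this step, the rule gives 53.6 kcal/mol less 4.0 kcal/mol, that is 49.6 kcal/mol; the calculation in the conductor-like model of acetonitrile gives 50.9 kcal/mol; the two lie 1.3 kcal/mol apart, inside the margin; without the 4.0 kcal/mol of the rule the gap is 2.7 kcal/mol.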